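The forecaster's first thought came from this drawing: `[C@]12(Oc3cccc4c3c(ccc4)O2)[C@]2(C(=O)C=CC2=O)[C@@H:8]([CH:9]=[CH:6]1)O.c1cccc2C([N:5]([O:3])C(=O)c12)=O>>C1([C@]2(C(C=C1)=O)[C:8](O)[CH:9]=[CH:6][C@]21Oc2c3c(ccc2)cccc3O1)=O.O=C1[N:5]([OH:3])C(=O)c2c1cccc2`. The forecaster had the drawings, the bonds that change, the method and the questions, but no number.

What should make this hydrogen easy to remove? The forecaster thought that the oxyl radical should take H8 from C8 and that C8 should be an especially good donor. It reasoned that the hydroxyl oxygen on C8 should stabilise the developing radical with its lone pair. It expected the radical to spread in allylic fashion across the five-membered ring, through the neighbouring double bond between C9 and C6. The forecaster concluded that the breaking bond should be much weaker than an ordinary secondary one. It judged that the new oxygen-hydrogen bond should be fairly strong for its class, so the step should release energy.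

What should help or oppose the transfer beyond that? The forecaster thought that the electrophilic oxyl should gain from the hydroxyl oxygen in a polar transition state. It judged that the spiro carbon and its enedione ring should withdraw electrons and hinder the approach. It expected the rigid ring to limit the alignment of the breaking bond with the alkene. The forecaster reasoned that this alignment should remain acceptable. It also reasoned that transfer from carbon to oxygen should carry an intrinsic barrier of its own, and it concluded with a single figure for the barrier.

What should the transition state look like? The forecaster reasoned that a step releasing energy should have a slightly early transition state. It expected C8-H8 to be stretched only moderately. It expected H8-O3 to be still stretched relative to its final length.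

Now the calculation takes over. As drawn, the step is a hydrogen atom transfer to the phthalimide N-oxyl radical.

How high is the climb? For the energies, barriers count from the complex of the two partners, in gas-phase electronic energy. The source of the structures and energies is OrbMol v2 (a neural network potential). The potential was built to copy ωB97M-V with def2-TZVPD. A small network taught on like steps at the potential's target DFT level adjusted the electronic energies and left the geometries unchanged. The climb comes out as a 20.3 kcal/mol barrier. The blind forecast of 11.0 kcal/mol for the barrier turned out 9.3 kcal/mol too low. The balance of the step is an energy change of -6.5 kcal/mol between the path's two minima, where the products stay together as one complex. Only one starting arrangement and conformer of the partners was followed.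

What do the bonds around the moving hydrogen show? The ring bond next to C8 has C8-C9 of length 1.50 Å in the path's first minimum, C8-C9 at 1.47 Å at the saddle and C8-C9 at 1.38 Å at the product end of the path. The ring bond beyond it has C9-C6 of length 1.32 Å at the start of the path, C9-C6 at 1.33 Å at the saddle point and C9-C6 at 1.38 Å at the path's end. The radical's own bond to nitrogen has an N5-O3 length of 1.25 Å at the path's start, N5-O3 at 1.32 Å at the saddle and N5-O3 at 1.36 Å at the product end of the path.

Where does the moving hydrogen itself stand? The carbon side has a C8-H8 separation of 1.09 Å at the path's start and C8-H8 at 1.31 Å at the saddle. The guess of 1.27 Å for C8-H8 lay 0.04 Å too short. The oxygen side has H8-O3 at 0.98 Å at the end of the path and H8-O3 at 1.27 Å at the saddle point. The forecast of 1.26 Å for H8-O3 proved 0.01 Å too short. Zero-point energy is left out of the electronic energies, and a hydrogen moves in this step. The drawing leaves out a hydrogen bond from a hydroxyl hydrogen that stays on its atom to a carbonyl oxygen (two bonds from N5), present at all three points. The drawing leaves out a hydrogen bond from the former H8 to a bridging oxygen (two bonds from C6), present at the end.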